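`C[N-:2][N+:4]#[C:9]C(F)(F)F.NC(=O)[CH:5]=[CH2:7]`

Start with what the drawn structures settle before any energy is known. One reactant, `C[N-:2][N+:4]#[C:9]C(F)(F)F`, carries a methyl group on N2 and a trifluoromethyl group on C9, and it is the same molecule in both reactions. The other reactant is an alkene with a methylene end, C7, and a substituted carbon, C5. In `[CH2:7]=[CH:5]C(N)=O` C5 bears the carbamoyl group; in `[CH2:7]=[CH:5]C` it bears a methyl group. Two bonds form, C9-C7 and N2-C5. The products `C[N:2]1[N:4]=[C:9](C(F)(F)F)[CH2:7][C@@H:5]1C(N)=O` and `C[C@H:5]1[CH2:7][C:9](C(F)(F)F)=[N:4][N:2]1C` each hold a five-membered ring. The one change sits on C5, an atom that takes on a new bond.

What should such a change do to the barrier? The forecaster reasoned that the reactant holding N2 and C9 would supply electrons from its high-lying filled orbital to the empty orbital of the alkene. It expected the carbamoyl group to lower that empty orbital and to tighten the orbital match at C7. It expected the methyl group to raise that orbital and to worsen the same interaction. The forecaster concluded that the carbamoyl member would have the clearly lower barrier. It guessed a size for the gap between the two barriers.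

Energies are given in electronic energy at ωB97M-V/def2-TZVP//B3LYP-D3(BJ)/def2-SVP in the gas phase, unless something else is named, and a barrier is counted from the separated molecules. The blind forecast that the carbamoyl member would have the lower barrier holds: the barrier in electronic energy above the separated molecules at ωB97M-V/def2-TZVP//B3LYP-D3(BJ)/def2-SVP in the gas phase for the carbamoyl member, 4.1 kcal/mol, is lower than that for the methyl member, 6.5 kcal/mol. On the margin, the blind forecast of 4.5 kcal/mol for the gap by which the carbamoyl member would lie below the other, both barriers taken in electronic energy above the separated molecules at ωB97M-V/def2-TZVP//B3LYP-D3(BJ)/def2-SVP in the gas phase, came out 2.1 kcal/mol too large.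

How far apart, then, do the two members stand? The barrier in electronic energy above the separated molecules at ωB97M-V/def2-TZVP//B3LYP-D3(BJ)/def2-SVP in the gas phase of the carbamoyl member lies 2.4 kcal/mol below that of the methyl member. Is that ordering tied to one method? The barrier in electronic energy above the separated molecules at B3LYP-D3(BJ)/def2-SVP in the gas phase for the methyl member, 1.7 kcal/mol, is higher than that for the carbamoyl member, -1.3 kcal/mol. And what of the far end of the step, the product side? The reaction energy in electronic energy between the separate, relaxed molecules of the two sides at ωB97M-V/def2-TZVP//B3LYP-D3(BJ)/def2-SVP in the gas phase for the methyl member, -75.7 kcal/mol, and that for the carbamoyl member, -75.9 kcal/mol, are about the same.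

The barriers leave open what each transition state looks like. The bond orders are of Wiberg's kind, in the IAO basis, at B3LYP-D3(BJ)/def2-SVP. How much of its change in order has each forming bond made in the two members? The two members are about the same in the share of its change in bond order that C9-C7 has made and the share of its change in bond order that N2-C5 has made, all at the transition state. And where on the path do these saddle points stand? The transition state is early in both members.

The distances remain to be checked, one bond at a time. The varied group stands on C5. The next bond to ask about is N2-C5. N2-C5 at the transition state of the carbamoyl member, 2.54 Å, is shorter than that bond at the transition state of the methyl member, 2.60 Å. What of C9-C7, at the methylene end of the alkene? C9-C7 at the transition state of the methyl member, 2.27 Å, is shorter than that bond at the transition state of the carbamoyl member, 2.34 Å. Does the C9-C7 distance go along with the barrier in this pair? In this pair the lower barrier in electronic energy above the separated molecules at ωB97M-V/def2-TZVP//B3LYP-D3(BJ)/def2-SVP in the gas phase goes with the longer C9-C7 distance at the transition state.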